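`Cc1ccc([C:4](=[O:6])[SiH3:7])cc1`

I start with what is drawn. C4 carries three groups: a benzene ring, O6 through a double bond, and Si7. Si7 holds three hydrogens besides its bond to C4. The ring also bears a methyl group, at the position across from C4, and that group takes no part in the bonds that change.

Here is the step: `Cc1ccc([C:4](=[O:6])[SiH3:7])cc1>>Cc1ccc([C:4][O:6][SiH3:7])cc1`

Now I compare the two sides. Si7 sits on C4 at the left and on O6 at the right. So Si7-O6 forms. Si7-C4 breaks. C4-O6 drops to a single bond. At the right, C4 holds just two neighbours, the ring and O6. I have the atoms and the bonds, and I move on.

As drawn, from left to right, this step is a 1,2-shift of silicon from carbon to oxygen in an acylsilane.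

Now the energy. How high is the saddle point between these two structures? How far does that number differ from level to level? The saddle point and the minima on both sides were optimised at B3LYP-D3(BJ)/def2-SVP. Every other level here is a single point on those geometries. I fix my convention now. The level is B3LYP-D3(BJ)/def2-SVP in the gas phase and the energies are given in electronic energy, unless something else is named; a barrier is counted from the reactant at its lowest located minimum.

Two other levels remain. I take them one at a time, and I write down each shift before any barrier. I begin with M06-2X/def2-TZVP. Set against B3LYP-D3(BJ)/def2-SVP, M06-2X/def2-TZVP//B3LYP-D3(BJ)/def2-SVP lowers the barrier, counted from the reactant at its lowest located minimum, by 6.6 kcal/mol, both in electronic energy in the gas phase. That shift is settled, and I go on to ωB97X-D/def2-TZVP. Set against B3LYP-D3(BJ)/def2-SVP, ωB97X-D/def2-TZVP//B3LYP-D3(BJ)/def2-SVP lowers the barrier, counted from the reactant at its lowest located minimum, by 4.0 kcal/mol, both in electronic energy in the gas phase.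

Now I want the barriers themselves, with the level of the optimisation at the head. On the geometries optimised at B3LYP-D3(BJ)/def2-SVP, the saddle point's and those of the minima on both sides, the barrier in electronic energy above the reactant at its lowest located minimum in the gas phase comes to 34.6 kcal/mol at B3LYP-D3(BJ)/def2-SVP, 28.0 kcal/mol at M06-2X/def2-TZVP and 30.6 kcal/mol at ωB97X-D/def2-TZVP.

One question is left. How does the right-hand side stand against the left-hand side, molecule against molecule? I keep the same sequence of levels. The calculation places the two sides at a reaction energy of 32.7 kcal/mol in electronic energy between the separate, relaxed molecules of the two sides at B3LYP-D3(BJ)/def2-SVP in the gas phase. Next comes a reaction energy of 25.4 kcal/mol in electronic energy between the separate, relaxed molecules of the two sides at M06-2X/def2-TZVP//B3LYP-D3(BJ)/def2-SVP in the gas phase. The third entry in my notes is a reaction energy of 29.4 kcal/mol in electronic energy between the separate, relaxed molecules of the two sides at ωB97X-D/def2-TZVP//B3LYP-D3(BJ)/def2-SVP in the gas phase.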